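Start with what is drawn: `COC(OC)S(=O)(=O)[N:8]=[S@:5](C)[CH2:6][CH:4]=[CH2:9]>>COC(OC)S(=O)(=O)[N:8]([CH2:9][CH:4]=[CH2:6])[S:5]C`. On the left, S5 carries a methyl group and an allyl chain, and a double bond joins it to N8. N8 carries a sulfonyl group, and the sulfur of that group bears a carbon with two methoxy groups. The allyl chain starts at C6, the methylene end on S5, and runs through C4 to C9, with the double bond drawn between C4 and C9. As drawn, from left to right, this step is a [2,3] rearrangement of an allyl sulfilimine to an N-allyl sulfenamide. Which bonds change? C9-N8 forms and C6-S5 breaks. C4-C6 rises to a double bond and C9-C4 drops to a single bond.

What should you expect from the structures alone? The forecaster reasoned that a weak sulfur-nitrogen double bond and a weak carbon-sulfur bond would give way to a strong carbon-nitrogen single bond and a sulfur-nitrogen single bond. That exchange should release energy, and the forecaster concluded that the transition state would lie early. The forecaster argued that sulfur would accept partial positive charge readily, so C6-S5 should break ahead of the forming C9-N8. The forecaster expected one stage, with a single transition state and no intermediate. The forecaster reasoned that the sulfonyl group on N8 would push the barrier up and that the weak C6-S5 should hold it down.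

Now walk along the path. Energies are given in electronic energy at B3LYP-D3(BJ)/def2-SVP in the gas phase and a barrier is counted from the minimum at the reactant end of the path, unless something else is named. The charges are IAO charges and the bond orders are of Wiberg's kind, in the IAO basis. Keep your eye on C9-N8 and C6-S5: the point at 25% of the stretch of the path in which the bonds change has an electronic energy at B3LYP-D3(BJ)/def2-SVP in the gas phase of 8.0 kcal/mol above the minimum at the reactant end of the path, with 2.56 Å for C9-N8 (bond order 0.13), 2.24 Å for C6-S5 (0.54).

Where does the transition state lie? The transition state lies at 45% of the stretch of the path in which the bonds change. On its place in bond order, the blind forecast that the transition state would be early does not hold: at the transition state the two forming and breaking bonds stand, on average, at 42% of their change in bond order; under 40% counts as early and over 60% as late, so it is central; the per cent of the stretch measures something else, the place on the way.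

Do the two bonds change together or one after the other? The blind forecast that C6-S5 would change before C9-N8 along the path holds: along the path C6-S5 changes before C9-N8. C6-S5 reaches half of its change at 40% of the stretch of the path in which the bonds change. C9-N8 reaches half of its change at 64% of that stretch.

How high is the climb? The calculation gives a 21.2 kcal/mol barrier above the minimum at the reactant end of the path, in electronic energy at ωB97M-V/def2-TZVP//B3LYP-D3(BJ)/def2-SVP in the gas phase. Beside it stands a 9.9 kcal/mol barrier above the minimum at the reactant end of the path, in electronic energy at B3LYP-D3(BJ)/def2-SVP in the gas phase. The blind forecast of 20.0 kcal/mol for the barrier in electronic energy above the minimum at the reactant end of the path at B3LYP-D3(BJ)/def2-SVP in the gas phase turned out 10.1 kcal/mol too high.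

Back on the path, look at C9-N8 and C6-S5 once more: the point at 50% of the stretch of the path in which the bonds change has an electronic energy at B3LYP-D3(BJ)/def2-SVP in the gas phase of 9.8 kcal/mol above the minimum at the reactant end of the path, with 2.27 Å for C9-N8 (bond order 0.32), 2.51 Å for C6-S5 (0.32). The path goes on beyond the point at 50% of that stretch: the energy there is still 36.6 kcal/mol above the minimum at the product end of the path. The step comes with a reaction energy of -26.8 kcal/mol between the minima at the two ends of the path, in electronic energy at B3LYP-D3(BJ)/def2-SVP in the gas phase.

And the shape of the path? The blind forecast that the path would run in one stage holds: the path runs in one stage. A basis as small as def2-SVP describes oxidised sulfur poorly. This step's reaction energy is better taken from ωB97M-V/def2-TZVP, which on the same geometries gives -19.2 kcal/mol.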